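On the cyclic partner `[CH2:9]=[N+:2]1CCC(=O)[N-:1]1`, the reacting atoms are the methylene carbon C9 and the formally anionic nitrogen N1. C9 carries two hydrogens and is doubly bonded to the formally cationic N2. N1 is bonded to N2 and to the carbonyl carbon of the ring. On the alkyne `C[C:6]#[C:3]c1cccc(Cl)c1`, C6 carries a methyl group and C3 carries the group that varies, here 3-chlorophenyl. The whole step, as drawn for this member, is `O=C1CC[N+:2](=[CH2:9])[N-:1]1.C[C:6]#[C:3]c1cccc(Cl)c1>>C[C:6]1=[C:3](c2cccc(Cl)c2)[CH2:9][N:2]2CCC(=O)[N:1]21`. Two bonds form, C9-C3 and N1-C6. C9-N2 drops to a single bond, and C3-C6, a triple bond in the alkyne, is drawn as a double bond in the product. Every drawn product holds two five-membered rings that share a nitrogen-nitrogen bond.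

The members differ in the group on C3, and that group stands directly on a reacting atom. Four members carry a ring with one halogen. The 3-chlorophenyl and 3-fluorophenyl members have it meta to the ring carbon bound to C3, and the 4-fluorophenyl and 4-chlorophenyl members have it para. The pentafluorophenyl member has fluorine on all five remaining ring carbons. The cyanomethyl member has no ring at all: a methylene carbon stands between C3 and the cyano group.

The forecaster reasoned that the cyclic partner would act as an electron-rich dipole and that the barrier should fall as the alkyne became poorer in electrons. It reasoned that an aryl group should also help by delocalising the bond character developing at the transition state. The forecaster expected that the pentafluorophenyl member would have the lowest barrier, with five fluorines pulling density from the alkyne. The forecaster thought that a meta halogen would act mainly by induction, while a para halogen would give some density back into the ring. The forecaster expected that each meta isomer would therefore sit below its para isomer. The forecaster argued that fluorine would give back density more strongly than chlorine, so each chlorophenyl member should sit below the matching fluorophenyl member. The four monohalophenyl members were thus expected to run 3-chlorophenyl, 4-chlorophenyl, 3-fluorophenyl, 4-fluorophenyl. The forecaster reasoned that a methylene would insulate the cyano group and that this group would offer no conjugation to the forming bonds, so the cyanomethyl member should have the highest barrier of the six.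

Unless something else is named, an energy here is an electronic energy at ωB97M-V/def2-TZVP on geometries from B3LYP-D3(BJ)/def2-SVP in the gas phase and a barrier is counted from the complex of the two partners. Concerning the sequence of the six barriers, the blind forecast that the barriers would rise in the order the pentafluorophenyl member, the 3-chlorophenyl member, the 4-chlorophenyl member, the 3-fluorophenyl member, the 4-fluorophenyl member and the cyanomethyl member holds as far as the calculation tells them apart: in rising order of the barrier in electronic energy above the complex of the two partners at ωB97M-V/def2-TZVP//B3LYP-D3(BJ)/def2-SVP in the gas phase: the pentafluorophenyl member, 17.5 kcal/mol; the cyanomethyl member, 19.3 kcal/mol, and the 3-fluorophenyl member, 19.4 kcal/mol, and the 3-chlorophenyl member, 19.5 kcal/mol, and the 4-chlorophenyl member, 20.0 kcal/mol, and the 4-fluorophenyl member, 20.2 kcal/mol, about the same. The calculation places them within a range of 2.7 kcal/mol between the lowest and the highest value of the barrier in electronic energy above the complex of the two partners at ωB97M-V/def2-TZVP//B3LYP-D3(BJ)/def2-SVP in the gas phase in the series.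

Does the reaction energy differ from member to member? With chlorine meta, the step comes to a reaction energy for the 3-chlorophenyl member of -48.4 kcal/mol in electronic energy between the minima at the two ends of the path at ωB97M-V/def2-TZVP//B3LYP-D3(BJ)/def2-SVP in the gas phase. Fluorine in the same place goes with a reaction energy for the 3-fluorophenyl member of -49.1 kcal/mol in electronic energy between the minima at the two ends of the path at ωB97M-V/def2-TZVP//B3LYP-D3(BJ)/def2-SVP in the gas phase. Moving fluorine to the para place gives a reaction energy for the 4-fluorophenyl member of -48.3 kcal/mol in electronic energy between the minima at the two ends of the path at ωB97M-V/def2-TZVP//B3LYP-D3(BJ)/def2-SVP in the gas phase. Para chlorine stands at a reaction energy for the 4-chlorophenyl member of -48.1 kcal/mol in electronic energy between the minima at the two ends of the path at ωB97M-V/def2-TZVP//B3LYP-D3(BJ)/def2-SVP in the gas phase. The ring with five fluorines brings a reaction energy for the pentafluorophenyl member of -50.7 kcal/mol in electronic energy between the minima at the two ends of the path at ωB97M-V/def2-TZVP//B3LYP-D3(BJ)/def2-SVP in the gas phase. The open chain with its cyano group comes to a reaction energy for the cyanomethyl member of -50.0 kcal/mol in electronic energy between the minima at the two ends of the path at ωB97M-V/def2-TZVP//B3LYP-D3(BJ)/def2-SVP in the gas phase.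

Charges are IAO charges and bond orders are Wiberg bond orders in the IAO basis, at B3LYP-D3(BJ)/def2-SVP. How far have C9-C3 and N1-C6 come at the saddle point? With chlorine meta, C9-C3 stands at 33% of its change in bond order at the transition state of the 3-chlorophenyl member, and N1-C6 stands at 25% of its change in bond order. Para chlorine has a pair of its own: C9-C3 stands at 34% of its change in bond order at the transition state of the 4-chlorophenyl member, and N1-C6 stands at 23% of its change in bond order. In the ring with five fluorines, C9-C3 stands at 32% of its change in bond order at the transition state of the pentafluorophenyl member, and N1-C6 stands at 26% of its change in bond order. For the open chain, C9-C3 stands at 36% of its change in bond order at the transition state of the cyanomethyl member, and N1-C6 stands at 22% of its change in bond order. As to the place of the saddle point on the path, the transition state is early in all six members.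

Distances give a second view of the same point. The optimised structure with chlorine meta has C9-C3 at 2.17 Å at the transition state of the 3-chlorophenyl member. The remaining two groups give C9-C3 at 2.19 Å at the transition state of the pentafluorophenyl member and C9-C3 at 2.14 Å at the transition state of the cyanomethyl member.

Last come the charges, beginning with the methyl-bearing carbon of the alkyne. In rising order of the charge on C6 at the transition state: the 3-chlorophenyl member, 0.03 e, and the 3-fluorophenyl member, 0.03 e, and the 4-chlorophenyl member, 0.03 e, and the 4-fluorophenyl member, 0.03 e, and the cyanomethyl member, 0.03 e, about the same; the pentafluorophenyl member, 0.06 e. The carbon bearing the varied group carries a charge of -0.13 e on C3 at the transition state of the pentafluorophenyl member, and its counterpart has a charge of -0.12 e on C3 at the transition state of the cyanomethyl member. The nitrogen end of the cyclic partner carries a charge of -0.29 e on N1 at the transition state of the pentafluorophenyl member and a charge of -0.30 e on N1 at the transition state of the cyanomethyl member. The methylene carbon has a charge of -0.16 e on C9 at the transition state of the pentafluorophenyl member and a charge of -0.17 e on C9 at the transition state of the cyanomethyl member.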